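`C[CH2:4][CH:8](O)[CH:1](C)[O:2]O`

I begin with the groups as drawn. C8 carries a hydroxyl group and an ethyl group, attached through its methylene carbon C4. C1, next door, carries a methyl group and a hydroperoxy group, attached through O2. Here is the step: `C[CH2:4][CH:8](O)[CH:1](C)[O:2]O>>C[CH2:4][CH:1](C)[CH:8](O)[O:2]O`.

What has to change? C1-C4 forms and C8-O2 forms. C8-C4 breaks and C1-O2 breaks. So the ethyl group and the hydroperoxy group trade places between C1 and C8. That settles the bookkeeping: two bonds form, two bonds break.

Before I touch any number, I go through the blind forecast made from these structures. The forecaster pictured O2 and C4 each bridging C1 and C8. The forecaster reasoned that a neutral closed-shell molecule would have no charge or radical centre to ease the partly broken bonds. The two bridges were expected to compete for the same orbitals on C1 and C8. The forecaster concluded that the barrier would lie out of thermal reach. The forecaster reasoned that the oxygen would have to slide across from C1 to C8. It reasoned that C1-O2 would have to stretch before C8-O2 could form. The forecaster expected C8-O2 to be the longer of the two at the transition state. It also expected C1-O2 to be the further along in bond order.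

Now I go to the transition state. There the reacting atoms form a ring of four atoms. The optimised structure has C1-C4 at 2.18 Å and C8-O2 at 2.25 Å and C8-C4 at 2.25 Å and C1-O2 at 2.10 Å at the transition state. On the breaking carbon-oxygen bond, the forecast of 2.03 Å for C1-O2 is 0.07 Å shorter than the calculated value and counts as a hit. The forecast of 2.12 Å for C8-O2 is 0.13 Å shorter than the calculated value and counts as a hit.

Next question: how far has each bond come? The bond orders are of Wiberg's kind, in the IAO basis and the charges are IAO charges. I take the oxygen's two bonds first. C1-O2 has covered 76% of the way to its product bond order at the transition state, and C8-O2 has covered 15% of the way to its product bond order. The blind forecast that C1-O2 would be further along than C8-O2 at the transition state holds: at the transition state, C8-O2 is less advanced than C1-O2. Now I take the carbon's two bonds. C8-C4 has covered 72% of the way to its product bond order at the transition state, and C1-C4 has covered 35% of the way to its product bond order. As for the sequence, along the path C8-O2 lags behind C1-O2. Where does that put the saddle point as a whole? On average the four forming and breaking bonds stand at 50% of their change in bond order at the transition state, and the transition state is central. Along the path the bonds change in one stage.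

Only now do I ask about the energy. The level is B3LYP-D3(BJ)/def2-SVP in the gas phase and the energies are given in electronic energy, unless something else is named; a barrier is counted from the minimum at the reactant end of the path. How high is the climb? The calculation gives a barrier in electronic energy above the minimum at the reactant end of the path at B3LYP-D3(BJ)/def2-SVP in the gas phase that comes to 97.1 kcal/mol. The blind forecast of 62.0 kcal/mol for the barrier in electronic energy above the minimum at the reactant end of the path at B3LYP-D3(BJ)/def2-SVP in the gas phase lies 35.1 kcal/mol under the calculated value. Last question: where does the step end? It ends at a -3.4 kcal/mol reaction energy in electronic energy between the minima at the two ends of the path at B3LYP-D3(BJ)/def2-SVP in the gas phase.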